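`Fc1c(F)c(F)c([N:3]=[N+:4]=[N-:5])c(F)c1F.N#C[C:6]#[C:8]C#N`

Look at the reacting atoms, class: N3 of the azide carries a pentafluorophenyl ring, and C6 and C8 of the alkyne each carry a cyano group. Here is the step as drawn: `Fc1c(F)c(F)c([N:3]=[N+:4]=[N-:5])c(F)c1F.N#C[C:6]#[C:8]C#N>>N#C[c:6]1[n:3](-c2c(F)c(F)c(F)c(F)c2F)[n:4][n:5][c:8]1C#N`. As drawn, from left to right, this step is a 1,3-dipolar cycloaddition of an azide to an alkyne. Which bonds have to appear? N3-C6 and N5-C8 form. The product holds a five-membered ring of three nitrogens and two carbons.

What might you predict from these structures alone? The forecaster reasoned that the pentafluorophenyl group would pull electron density out of the azide. It reasoned that the two cyano groups would leave the alkyne with a very low-lying empty orbital. The forecaster judged that the orbital gap between two such partners would keep the barrier from vanishing. It expected the cyano groups to bring the barrier below that of an unactivated alkyne. The forecaster expected the reaction to release energy because an alkyne triple bond and two azide double bonds would give way to a ring with two new sigma bonds.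

So how high is the climb? What follows is electronic energy at ωB97M-V/def2-TZVP on geometries from B3LYP-D3(BJ)/def2-SVP in the gas phase, with each barrier counted from the separated molecules, wherever nothing else is named. The calculation finds a barrier of 16.5 kcal/mol above the separated molecules, in electronic energy at ωB97M-V/def2-TZVP//B3LYP-D3(BJ)/def2-SVP in the gas phase. For the barrier, the blind forecast of 14.0 kcal/mol for the barrier in electronic energy above the separated molecules at ωB97M-V/def2-TZVP//B3LYP-D3(BJ)/def2-SVP in the gas phase lies 2.5 kcal/mol under the calculated value.

Now ask where the count starts. You have two partners, and they can also sit together as a complex. Count from there and you get a barrier of 20.1 kcal/mol above the complex of the two partners, in electronic energy at ωB97M-V/def2-TZVP//B3LYP-D3(BJ)/def2-SVP in the gas phase.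

Turn next to the level on which the geometries themselves were optimised. Counted from the complex of the two partners the barrier in electronic energy at B3LYP-D3(BJ)/def2-SVP in the gas phase is 5.4 kcal/mol higher than counted from the separated molecules. The depth of the complex is no sharp number here: in a double-zeta basis close partners borrow each other's basis functions, and that lowers both the complex and the transition state by a few kcal/mol against the separated molecules.

What happens if you keep the structures and change the method? Level after level on the same structures (the saddle point and the minima on both sides, from B3LYP-D3(BJ)/def2-SVP), the barrier in electronic energy above the separated molecules in the gas phase reads 12.9 kcal/mol at B3LYP-D3(BJ)/def2-SVP, 15.9 kcal/mol at B3LYP-D3(BJ)/def2-TZVP, 16.1 kcal/mol at M06-2X/6-31G(d), 14.6 kcal/mol at PBE0-D3(BJ)/def2-TZVP and 16.5 kcal/mol at ωB97M-V/def2-TZVP. How does each of these stand against the geometry's own level? Start with the first pair: from B3LYP-D3(BJ)/def2-SVP to B3LYP-D3(BJ)/def2-TZVP//B3LYP-D3(BJ)/def2-SVP the barrier, counted from the separated molecules, rises by 3.0 kcal/mol; both barriers are in electronic energy in the gas phase. Next, from B3LYP-D3(BJ)/def2-SVP to M06-2X/6-31G(d)//B3LYP-D3(BJ)/def2-SVP the barrier, counted from the separated molecules, rises by 3.2 kcal/mol; both barriers are in electronic energy in the gas phase. And for the remaining one, from B3LYP-D3(BJ)/def2-SVP to PBE0-D3(BJ)/def2-TZVP//B3LYP-D3(BJ)/def2-SVP the barrier, counted from the separated molecules, rises by 1.7 kcal/mol; both barriers are in electronic energy in the gas phase.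

Where does the step lead? The step shows a reaction energy that comes to -64.8 kcal/mol between the minima at the two ends of the path, in electronic energy at ωB97M-V/def2-TZVP//B3LYP-D3(BJ)/def2-SVP in the gas phase. The path has a reaction energy that comes to -56.8 kcal/mol between the minima at the two ends of the path, in electronic energy at B3LYP-D3(BJ)/def2-SVP in the gas phase. The calculation reports a reaction energy that comes to -68.4 kcal/mol between the separate, relaxed molecules of the two sides, in electronic energy at ωB97M-V/def2-TZVP//B3LYP-D3(BJ)/def2-SVP in the gas phase. The blind forecast of -66.0 kcal/mol for the reaction energy in electronic energy between the separate, relaxed molecules of the two sides at ωB97M-V/def2-TZVP//B3LYP-D3(BJ)/def2-SVP in the gas phase lies 2.4 kcal/mol over the calculated value.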